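I start with what is drawn. The reactant is `C[O:2][NH:6]/[CH:9]=[CH:3]\[C-:7]=[NH2+:5]`. O2 carries a methyl group and is bonded to N6. N6 also bears a hydrogen and is bonded to C9. C9 is double-bonded to C3, and C3 is single-bonded to C7. C7 is drawn with a formal negative charge and a double bond to N5, which holds two hydrogens and the formal positive charge. That is an open chain with the methoxy group at one end and the charged carbon near the other.

Now the product, `[H]/[N:6]=[CH:9]/[CH:3]=[C:7](\[O:2]C)[NH2:5]`. The methoxy oxygen sits on C7. The chain has kept every carbon and both nitrogens, and no formal charges are drawn.

I commit to the bond list. C7-O2 forms. O2-N6 breaks. The methoxy group has moved from the nitrogen end of the chain to the carbon end. C7-N5 drops to a single bond, and N5 becomes a plain amino group. C9-N6 rises to a double bond, with N6 keeping its one hydrogen. C3-C9 drops to a single bond, and C3-C7 rises to a double bond. All of this happens in the same step.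

One geometry question is settled up front: the saddle point and the minima on both sides were optimised at B3LYP-D3(BJ)/def2-SVP. Every other level here is a single point on those structures.

What do I want to know? How high is the climb for moving the methoxy group along the chain? What is released between the two end minima? By how much does the barrier differ when the level is changed?

Before any energy I fix the convention: barriers are counted from the minimum at the reactant end of the path; unless something else is named they are given in electronic energy, in the gas phase, at B3LYP-D3(BJ)/def2-SVP.

Now the climb itself. In the calculation, the barrier in electronic energy above the minimum at the reactant end of the path in the gas phase, always with the saddle point and the minima on both sides as optimised at B3LYP-D3(BJ)/def2-SVP, comes to 32.4 kcal/mol at B3LYP-D3(BJ)/def2-SVP, 34.1 kcal/mol at B3LYP/def2-SVP, 39.9 kcal/mol at M06-2X/def2-TZVP and 36.6 kcal/mol at ωB97M-V/def2-TZVP.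

Next I ask about the dispersion term alone. Here, at B3LYP-D3(BJ)/def2-SVP, in electronic energy, the D3(BJ) dispersion term lowers the barrier, counted from the minimum at the reactant end of the path, by 1.7 kcal/mol.

Now the reaction energy at the geometry's own level. The computed result is a -71.5 kcal/mol reaction energy in electronic energy between the minima at the two ends of the path at B3LYP-D3(BJ)/def2-SVP in the gas phase.

On to the next level by name. Here, set against B3LYP-D3(BJ)/def2-SVP, M06-2X/def2-TZVP//B3LYP-D3(BJ)/def2-SVP raises the barrier, counted from the minimum at the reactant end of the path, by 7.5 kcal/mol, both in electronic energy in the gas phase. For the two end minima this level yields a -71.6 kcal/mol reaction energy in electronic energy between the minima at the two ends of the path at M06-2X/def2-TZVP//B3LYP-D3(BJ)/def2-SVP in the gas phase.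

One level remains. Between the end minima it returns a -70.3 kcal/mol reaction energy in electronic energy between the minima at the two ends of the path at ωB97M-V/def2-TZVP//B3LYP-D3(BJ)/def2-SVP in the gas phase. As for the barrier, set against B3LYP-D3(BJ)/def2-SVP, ωB97M-V/def2-TZVP//B3LYP-D3(BJ)/def2-SVP raises the barrier, counted from the minimum at the reactant end of the path, by 4.2 kcal/mol, both in electronic energy in the gas phase.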